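What can I read off this step from its structures alone, atom by atom, and where do its energies come in?

Start from the reaction as drawn: `c1ccc([C:1]#[N+:4][CH2-:6])cc1.CC(=O)[C:3]#[CH:5]>>CC(=O)[C:3]1=[CH:5][CH2:6][N:4]=[C:1]1c1ccccc1`.

As drawn, from left to right, this step is a 1,3-dipolar cycloaddition of a nitrile ylide to an alkyne.

Begin with the groups at the reacting atoms. On the ylide, C1 carries a phenyl group and forms one end of the three-atom chain C1, N4, C6. The middle atom, N4, bears the formal positive charge, and C6, a methylene end, bears the formal negative charge. On the alkyne, C3 carries an acetyl group, and C5 is the terminal carbon, with one hydrogen on it.

The product side holds one molecule with no formal charges, a five-membered ring made of C1, C3, C5, C6 and N4. Two bonds form. C1-C3 joins the phenyl-bearing carbon of the ylide to the acetyl-bearing carbon of the alkyne, and C6-C5 joins the methylene end to the terminal carbon. No bond breaks outright in the drawing. The alkyne's triple bond, C3-C5, is drawn as a double bond in the ring, and the ylide's carbon-nitrogen triple bond is drawn as a double bond there as well. The phenyl and acetyl groups stand on neighbouring ring atoms, and the methylene carbon lies between the ring nitrogen and the former terminal carbon of the alkyne.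

A reaction energy here is the product side's energy less the reactant side's, taken between the separate, relaxed molecules of the two sides; everything here is at B3LYP-D3(BJ)/def2-SVP in the gas phase, the geometries and harmonic frequencies too; throughout this class two molecules become one.

This step's reaction energy is -93.6 kcal/mol in electronic energy and -87.9 kcal/mol with zero-point energy: a correction of +5.7 kcal/mol.

The correction is a change in zero-point energy, the energy that every vibration keeps even at absolute zero: two molecules end as one, so free motion has turned into further vibrations, and the product side holds more zero-point energy.

Across all classes, over 22,029 computed steps in which two molecules become one (none larger than 28 non-hydrogen atoms), the middle one of the corrections is +4.5 kcal/mol; four in five stay between +3.4 kcal/mol and +5.6 kcal/mol; for a step whose class is not counted, that gives: electronic reaction energy plus 4.5 kcal/mol, margin 1.1 kcal/mol. That margin comes from the classes counted, most of them cycloadditions, and holds less often outside them.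

For the 296 steps counted in this class alone the correction has a median of +5.7 kcal/mol and spans +5.4 kcal/mol to +6.4 kcal/mol in four cases of five; this step's own correction lies inside that range.

On a further step of the class the estimate of the reaction energy with zero-point energy is its electronic reaction energy plus 5.7 kcal/mol, give or take 0.7 kcal/mol, that range's farthest reach from its median; such a margin covers the correction alone and says nothing of how accurate either reaction energy is.

This step by the coarser rule: -89.1 kcal/mol, against -87.9 kcal/mol from the calculation, a gap of 1.2 kcal/mol, outside that rule's margin of 1.1 kcal/mol.

The class's rule on this step: -93.6 kcal/mol plus 5.7 kcal/mol gives -87.9 kcal/mol, which is the computed value to the tenth; here the class's rule comes nearer.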